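`N#Cc1ccc([C@@H:3]2[CH:6]=[CH:2][CH2:9][O:8][S@@:4]2=O)cc1`

Groups at the reacting atoms, straight off the drawing: C3 carries a hydrogen and a para-cyanophenyl group, S4 carries a doubly bonded oxygen, and C9 is a methylene end attached to O8. The whole step: `N#Cc1ccc([C@@H:3]2[CH:6]=[CH:2][CH2:9][O:8][S@@:4]2=O)cc1>>N#Cc1ccc(/[CH:3]=[CH:6]/[CH:2]=[CH2:9])cc1.O=[S:4]=[O:8]`. As drawn, from left to right, this step is a retro-hetero-Diels-Alder loss of sulfur dioxide from a sultine to a diene.

The left side is one molecule, `N#Cc1ccc([C@@H:3]2[CH:6]=[CH:2][CH2:9][O:8][S@@:4]2=O)cc1`. Its six-membered ring runs S4, C3, C6, C2, C9, O8 and back to S4: four carbons, one oxygen, one sulfur. The ring has one carbon-carbon double bond, C6-C2. C3 and S4 are both drawn as stereocentres.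

The right side is two molecules. One is the diene `[CH2:9]=[CH:2]/[CH:6]=[CH:3]/c1ccc(C#N)cc1`, an open chain of four carbons, C3, C6, C2 and C9, with the para-cyanophenyl group at the C3 end and a methylene group at the C9 end. Its C3-C6 double bond is drawn trans. The other is sulfur dioxide, `O=[S:4]=[O:8]`, in which S4 holds O8 and the oxygen it carried in the ring compound, each by a double bond, and has no carbon partner.

Two ring bonds are gone on the product side: C3-S4 breaks and C9-O8 breaks. O8 leaves C9 and stays on S4, where O8-S4 rises to a double bond. In the carbon chain, C3-C6 rises to a double bond, C2-C9 rises to a double bond, and C6-C2 drops to a single bond. C3 is bonded to its hydrogen, the aromatic ring and C6 on the right, and it is drawn there with no stereocentre.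

Both levels are run on one set of geometries, from B3LYP-D3(BJ)/def2-SVP; the comparison is of electronic energies in the gas phase; a reaction energy is the difference between the separate, relaxed molecules of the two sides. From B3LYP/def2-SVP to B3LYP-D3(BJ)/def2-SVP this step's reaction energy goes from 2.3 kcal/mol to 11.2 kcal/mol; the shift is +8.9 kcal/mol. In this class, with 326 steps counted, the median shift is +7.7 kcal/mol and eight of ten fall between +6.0 kcal/mol and +8.9 kcal/mol; this step, one of those counted, lies at the upper end of that span. For a further step in this class, the reaction energy at B3LYP-D3(BJ)/def2-SVP is estimated as the one at B3LYP/def2-SVP plus 7.7 kcal/mol; 1.7 kcal/mol is the margin, as far as that span reaches from the median; such a margin covers the move from one level to the other and says nothing of the error left at the second. Worked on this step, 2.3 kcal/mol plus 7.7 kcal/mol makes 10.0 kcal/mol, where B3LYP-D3(BJ)/def2-SVP gives 11.2 kcal/mol; the two values lie 1.2 kcal/mol apart, inside the margin. The def2-SVP basis is too small for the bonds of oxidised sulfur. On the same geometries the more reliable ωB97M-V/def2-TZVP gives this step a reaction energy of +6.0 kcal/mol.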